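Look at the step as drawn: `CN(C)C(=O)c1ccc([N:8]2[CH2:1][C:2]2(C#N)C#N)cc1>>CN(C)C(=O)c1ccc([N+:8](=[CH2:1])[C-:2](C#N)C#N)cc1`. On the left you see a three-membered ring of one nitrogen and two carbons. N8 carries a benzene ring with a dimethylamide group at the para position, C1 is a methylene, and C2 holds two cyano groups. What changes on the right? C2-C1 breaks and N8-C1 rises to a double bond, while N8 now bears a formal plus charge and C2 a formal minus charge. The step drawn here, read from left to right, is a ring opening of an aziridine to an azomethine ylide.

How high is the pass for this step? And when you say "the barrier", which number do you mean, and what happens to it when you change the kind of energy, the level or the medium? You need a starting convention. What follows is electronic energy at ωB97M-V/def2-TZVP on geometries from B3LYP-D3(BJ)/def2-SVP in the gas phase wherever nothing else is named, with each barrier counted from the reactant at its lowest located minimum. For the opening of this ring, the calculation finds a barrier of 32.9 kcal/mol in electronic energy above the reactant at its lowest located minimum at ωB97M-V/def2-TZVP//B3LYP-D3(BJ)/def2-SVP in the gas phase.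

Now walk through the kinds of energy. Zero-point energy is the vibrational energy a molecule retains in the lowest quantum state of each of its modes. Include it and you reach a barrier of 31.5 kcal/mol in electronic energy with zero-point energy above the reactant at its lowest located minimum at ωB97M-V/def2-TZVP//B3LYP-D3(BJ)/def2-SVP in the gas phase. And enthalpy? There you read a barrier of 31.5 kcal/mol in enthalpy above the reactant at its lowest located minimum at ωB97M-V/def2-TZVP//B3LYP-D3(BJ)/def2-SVP in the gas phase. Free energy comes next, with a barrier of 31.3 kcal/mol in free energy (harmonic, 1 atm) above the reactant at its lowest located minimum at ωB97M-V/def2-TZVP//B3LYP-D3(BJ)/def2-SVP in the gas phase. What about the standard state? Switch it and you find a barrier of 31.3 kcal/mol in free energy (harmonic, 1 M) above the reactant at its lowest located minimum at ωB97M-V/def2-TZVP//B3LYP-D3(BJ)/def2-SVP in the gas phase. Give the low modes their own treatment and you have a barrier of 31.3 kcal/mol in free energy (low modes after Grimme, 1 atm) above the reactant at its lowest located minimum at ωB97M-V/def2-TZVP//B3LYP-D3(BJ)/def2-SVP in the gas phase. With both choices made, the figure is a barrier of 31.3 kcal/mol in free energy (low modes after Grimme, 1 M) above the reactant at its lowest located minimum at ωB97M-V/def2-TZVP//B3LYP-D3(BJ)/def2-SVP in the gas phase.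

What if you keep the geometries and swap the functional? On the geometries optimised at B3LYP-D3(BJ)/def2-SVP, the saddle point's and those of the minima on both sides, the barrier in electronic energy above the reactant at its lowest located minimum in the gas phase comes to 24.7 kcal/mol at B3LYP-D3(BJ)/def2-SVP, 28.3 kcal/mol at PBE0-D3(BJ)/def2-SVP, 31.0 kcal/mol at ωB97X-D/6-311+G(d,p), 31.2 kcal/mol at ωB97X-D/def2-TZVP and 32.9 kcal/mol at ωB97M-V/def2-TZVP. Take the shifts one at a time. To begin, in electronic energy in the gas phase, the change from B3LYP-D3(BJ)/def2-SVP to PBE0-D3(BJ)/def2-SVP//B3LYP-D3(BJ)/def2-SVP raises the barrier, counted from the reactant at its lowest located minimum, by 3.6 kcal/mol. Next, in electronic energy in the gas phase, the change from B3LYP-D3(BJ)/def2-SVP to ωB97X-D/6-311+G(d,p)//B3LYP-D3(BJ)/def2-SVP raises the barrier, counted from the reactant at its lowest located minimum, by 6.3 kcal/mol. Then, in electronic energy in the gas phase, the change from B3LYP-D3(BJ)/def2-SVP to ωB97X-D/def2-TZVP//B3LYP-D3(BJ)/def2-SVP raises the barrier, counted from the reactant at its lowest located minimum, by 6.5 kcal/mol.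

And once a continuum surrounds the molecule? Take the solvent models in turn. To start, going from the gas phase to the SMD (solvation model based on density) continuum model of toluene at B3LYP-D3(BJ)/def2-SVP, in electronic energy, lowers the barrier, counted from the reactant at its lowest located minimum, by 1.3 kcal/mol. Next, going from the gas phase to the SMD (solvation model based on density) continuum model of acetonitrile at B3LYP-D3(BJ)/def2-SVP, in electronic energy, lowers the barrier, counted from the reactant at its lowest located minimum, by 2.0 kcal/mol. Finally, going from the gas phase to a conductor-like polarizable continuum model of acetonitrile at B3LYP-D3(BJ)/def2-SVP, in electronic energy, lowers the barrier, counted from the reactant at its lowest located minimum, by 2.2 kcal/mol.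

Where does the step lead? The ring opening has an 8.1 kcal/mol reaction energy in electronic energy between the minima at the two ends of the path at ωB97M-V/def2-TZVP//B3LYP-D3(BJ)/def2-SVP in the gas phase. The same step shows a -0.2 kcal/mol reaction energy in electronic energy between the minima at the two ends of the path at B3LYP-D3(BJ)/def2-SVP in the gas phase.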